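What do the two molecules carry at their reacting atoms, as drawn? The reaction as drawn is `CC(C)[C:1](=[O:7])[CH:3]=[C:4]=[O:6].C[CH:8]=[O:2]>>CC(C)[C:1]1=[CH:3][C:4](=[O:6])[O:2][C@@H:8](C)[O:7]1`.

One molecule, `CC(C)[C:1](=[O:7])[CH:3]=[C:4]=[O:6]`, holds a ketone group and a ketene group in one chain. C1 is the ketone carbon, double-bonded to O7, and it bears the isopropyl group. C3 stands next to it and bears one hydrogen. C4 is the ketene carbon, double-bonded to C3 on one side and to O6 on the other, and it bears no further group.

The other molecule, `C[CH:8]=[O:2]`, is acetaldehyde. C8 is its carbonyl carbon, double-bonded to O2, and it bears a methyl group and a hydrogen. O2 is bonded to C8 alone.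

What kind of step joins these two molecules?

The step drawn here, read from left to right, is a [4+2] cycloaddition of an alpha-oxoketene with a carbonyl compound to a 1,3-dioxin-4-one.

Which bonds are new? Two bonds form, O7-C8 and C4-O2. O7 is the ketone oxygen of the first molecule, and C8 is the carbonyl carbon of acetaldehyde. C4 is the ketene carbon, and O2 is the carbonyl oxygen of acetaldehyde. Each new bond therefore joins an oxygen of one molecule to a carbon of the other.

What happens to the bonds already there? C8-O2 drops to a single bond. O7-C1 drops to a single bond, and so does C3-C4. C1-C3 rises to a double bond. C4-O6 is drawn double on both sides of the arrow. The product holds every atom of the two molecules, and nothing leaves.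

What does the product look like? The product, `CC(C)[C:1]1=[CH:3][C:4](=[O:6])[O:2][C@@H:8](C)[O:7]1`, has a ring of six atoms: C1, C3, C4, O2, C8 and O7. C1 bears the isopropyl group and is joined to O7 and, by the ring double bond, to C3, which bears its hydrogen. C4 carries the carbonyl oxygen O6 and is joined to O2. C8 stands between O2 and O7 with its methyl group and its hydrogen, and it is drawn as a stereocentre.

At B3LYP-D3(BJ)/def2-SVP in the gas phase: electronic energies, counted from the complex of the two partners; a bond's progress is the share made of its change in Wiberg bond order between the path's two ends. 6.9 kcal/mol is the barrier, -24.5 kcal/mol the reaction energy. The saddle point has O7-C8 at 2.22 Å (bond order 0.15) and C4-O2 at 2.07 Å (bond order 0.22).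

There the two forming bonds have come 19% of their way on the mean; in its class, 179 steps computed alike, the median is 23% and eight of ten lie between 17% and 31%: this step lies inside that span. Up to a reaction energy of -23.6 kcal/mol, their median, these steps make up the more downhill half, with saddle points at a median of 21%; the other half at 26%: in this class the bonds have come less far at the saddle points of the more downhill steps; this step is of the more downhill half. Three classes, computed alike and ordered by their median reaction energies, each with that median and, behind it, the median of how far the bonds have come at its saddle points: 231 steps of the kind a diimide reduction of an alkene: -71.4 kcal/mol, 21%; this step's own class, 179 steps: -23.6 kcal/mol, 23%; 354 steps of the kind a four-electron ring opening of a 1-azetine: -6.3 kcal/mol, 47%. In this step's class the bonds have come within 8 points of the class's median in eight of ten or more of the steps: so much to allow for on a next step of the class; less far the more downhill that next step is.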